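`O=[N+]([O-])c1cccc(/[CH:8]=[S+:1]/[O-:6])c1.FC(F)(F)[C:5]#[CH:9]>>O=[N+]([O-])c1cccc([C@H:8]2[S:1][O:6][C:5](C(F)(F)F)=[CH:9]2)c1`

`CC(C)/[CH:8]=[S+:1]/[O-:6].FC(F)(F)[C:5]#[CH:9]>>CC(C)[C@H:8]1[S:1][O:6][C:5](C(F)(F)F)=[CH:9]1`

Taken from left to right as drawn, the one reaction is a 1,3-dipolar cycloaddition of a sulfine (a thiocarbonyl oxide) to an alkyne and so is the other.

Both members start from the same alkyne, a terminal one with a trifluoromethyl group on C5 and a hydrogen on C9, and both use the same three-atom unit on the other molecule: C8, S1 and O6. On the left-hand side of each reaction stand two separate molecules: that alkyne and a sulfine, with C8 double-bonded to S1, a formal plus charge on S1 and a formal minus charge on O6. On the right-hand side stands one molecule with a five-membered ring made of C8, S1, O6, C5 and C9, and the formal charges are gone. Two new bonds close that ring: C8-C9 forms and O6-C5 forms. C8-S1 drops to a single bond. C9-C5 drops to a double bond, and that double bond lies in the ring. Every pair of atoms bonded on the left-hand side is still bonded on the right-hand side. The one group that changes is the group on C8: a 3-nitrophenyl ring in the 3-nitrophenyl member, an isopropyl group in the isopropyl member. It sits on C8 on both sides, directly on an atom whose bonds change. In the 3-nitrophenyl member the nitro group stands meta to the ring carbon bonded to C8.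

For both members the reaction energy is taken between the separate, relaxed molecules of the two sides, right-hand side less left-hand side; lower means more negative or less positive, and a lower member is named only where the two differ by more than 1.0 kcal/mol; the structures of reactants and products were optimised once, in the gas phase, and both media use them; the level B3LYP-D3(BJ)/def2-SVP and electronic energy are common to the four reaction energies.

For the reaction energy in the gas phase the calculation returns -66.6 kcal/mol for the 3-nitrophenyl member and -70.5 kcal/mol for the isopropyl member: a difference of 3.9 kcal/mol, and the isopropyl member lies lower.

The 3-nitrophenyl member's reaction energy in a conductor-like polarizable continuum model of acetonitrile amounts to -62.7 kcal/mol, the isopropyl member's to -65.9 kcal/mol: the isopropyl member is lower in reaction energy by 3.2 kcal/mol.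

The isopropyl member's reaction energy less the 3-nitrophenyl member's equals the energy of an exchange on paper, in which the isopropyl member's reaction runs forwards and the 3-nitrophenyl member's backwards.

The shifts from the gas phase to the conductor-like model of acetonitrile are +3.9 kcal/mol (the 3-nitrophenyl member) and +4.6 kcal/mol (the isopropyl member): the difference goes from -3.9 kcal/mol to -3.2 kcal/mol, a change of 0.7 kcal/mol.

For 566 pairs from 461 reactions of the class, by size, reaction energies shift by 4.7 kcal/mol in the median and differences change by 0.5 kcal/mol; eight in ten differences change by no more than 1.0 kcal/mol; ranking is possible in the gas phase for 435 pairs: in the conductor-like model of acetonitrile the ranking comes out the same in 411, opposite in 1, too close to call in 23; this pair is part of that count.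

Looking ahead to the next pair of this class, estimate the difference in the conductor-like model of acetonitrile by the one in the gas phase; eight times out of ten the two lie within 1.0 kcal/mol; the lower member stays the lower in 411 of 435 pairs that can be ranked; for a single reaction energy the median shift is 4.7 kcal/mol, two times the difference's 0.5 kcal/mol or more; the accuracy of the continuum model is not what these counts test.

This pair's own difference changes by 0.7 kcal/mol between the two settings, within the rule's 1.0 kcal/mol; in the gas phase as in the conductor-like model of acetonitrile, the lower reaction energy belongs to the isopropyl member.

How often such an estimate holds was counted on some computed cases of the class; for further cases it may hold less often.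

Oxidised sulfur needs a larger basis than def2-SVP. With the geometries unchanged, a better level, ωB97M-V/def2-TZVP, gives gas-phase reaction energies of -56.9 kcal/mol for the 3-nitrophenyl member and -57.6 kcal/mol for the isopropyl member. By those values the two reaction energies are too close to rank. In acetonitrile, by the same solvent shifts as above, they become -53.0 kcal/mol for the 3-nitrophenyl member and -53.0 kcal/mol for the isopropyl member, so there the two reaction energies are too close to rank.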